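`s1c(c(cc1)-c1c(cccc1)C)[CH:5]=[O:3].C1CC[C:2](=[CH:1]C1)[N:10]1[C@H]([C:11]([OH:4])=O)CCC1`

At the saddle point of this step, is H4 nearer to O4 or nearer to O3?

The step as drawn: `s1c(c(cc1)-c1c(cccc1)C)[CH:5]=[O:3].C1CC[C:2](=[CH:1]C1)[N:10]1[C@H]([C:11]([OH:4])=O)CCC1>>c1(ccccc1-c1c(scc1)[C@@H:5]([C@H:1]1CCCC/[C:2]1=[N+:10]1\CCC[C@H]1[C:11](=O)[O-:4])[OH:3])C`

The drawing shows an addition of a proline enamine to an aldehyde.

Left side first. The substrate is an aldehyde on a thiophene ring, and the ring carbon next to the one bearing the aldehyde carries an ortho-methylphenyl group. C5 is double-bonded to O3 and bears one hydrogen. The cyclohexanone proline enamine holds a six-membered carbon ring and a five-membered ring containing the nitrogen. C1 is double-bonded to C2, and N10 is bonded to C2. The ring carbon next to N10 carries the acid group: C11 is bonded to O4, and O4 is bonded to H4.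

Right side. C5 now bears C1 and a hydroxyl group, N10 is formally positive and O4 formally negative. So two bonds form, C5-C1 and O3-H4, and one breaks, H4-O4. C2-C1 falls to a single bond, N10-C2 becomes a double bond, and C5-O3 falls to a single bond.

Open questions. How long is the new carbon-carbon contact at the saddle point? Where is H4 between its two oxygens? How far have the neighbouring bonds changed? What is the barrier, and where does the step finish?

For what comes next, the bond orders are Wiberg values, taken from GFN2-xTB.

The optimised saddle point shows a C5-C1 length of 1.92 Å in the transition structure, with a bond order of 0.49 for C5-C1. For scale, beside it stands C5-C1 measuring 1.59 Å at the path's end.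

Now the proton: H4-O4 in the transition structure, 1.09 Å, is shorter than O3-H4, 1.33 Å. In terms of bonding, H4 shows a bond order of 0.55 for H4-O4 at the saddle beside a bond order of 0.28 for O3-H4. The two reference values are H4-O4 measuring 0.98 Å at the path's reactant end and O3-H4 measuring 1.00 Å at the end of the path.

Next, the bonds around the reacting atoms. The enamine unit shows a bond order of 1.28 for C2-C1 in the transition structure and a bond order of 1.41 for N10-C2. The aldehyde and the acid group contribute a bond order of 1.32 for C5-O3 and a bond order of 1.30 for O4-C11.

Now the height of the step. In these notes, numbers mean gas-phase free energy (298 K, 1 atm, low modes treated after Grimme), counted from the two partners' complex, where nothing else is named. The neural network potential OrbMol v2 produced the energies and coordinates. The calculation yields a barrier of 21.0 kcal/mol. The step as a whole comes out with a reaction energy of 12.6 kcal/mol from the first minimum to the last. A single starting conformer underlies the barrier. The potential aims to copy ωB97M-V in def2-TZVPD. The energy of the saddle point was lowered by three tenths of a kcal/mol, to match DFT on related steps.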